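Student: In `C(=C\c1cc2cc3c(c(c2c(O)n1)O)[C@@]1(CC3)C(=O)C2=C(C(c3c(C2=O)c([c:6]c(N(C)C)c3O)OC[CH:5]=[CH2:9])=O)C1=O)/C=C/C>>c12c(cc3c(c2O)[C@@]2(CC3)C(=O)C3=C(C2=O)C(c2c(O)c([c:6]4c(c2C3=O)OC[C@H:5]4[CH2:9])N(C)C)=O)cc(nc1O)/C=C/C=C/C`, what has to change at C5, C6 and C9?

Tutor: Take the bonds. C5-C6 forms, and it is the one new bond in the drawing. No bond is drawn as breaking. C9-C5, the double bond of the allyl group in the reactant, drops to a single bond. The drawing shows a five-membered ring closure by an aryl radical onto an allyl group.

Now look at the neighbours of the reacting atoms. C6 is the ring carbon drawn as the radical centre in the reactant. One of its ring neighbours bears the dimethylamino group, and the other bears the ether oxygen of the allyl group. That oxygen is joined to a methylene carbon, and this carbon is joined to C5, so bonding C5 to C6 closes a ring that holds the oxygen. In the product, C9 is a methylene group on C5, and it carries the radical centre.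

Two questions come from this drawing. How far apart are C5 and C6 at the saddle point, and what has happened to the allyl double bond there?

In the calculation, the allyl double bond shows C9-C5 at 1.32 Å at the start of the path. Next comes C5-C6 measuring 2.28 Å at the saddle, alongside C9-C5 measuring 1.35 Å in the transition state. Then come C5-C6 measuring 1.52 Å at the product end of the path and C9-C5 measuring 1.49 Å at the end of the path.

How high is the climb, and where does the step finish? For these answers, the scale is gas-phase free energy (298 K, 1 atm, low modes treated after Grimme), from the reactant-side minimum. A neural network potential named OrbMol v2 supplied the geometries and energies. The computation yields a 4.4 kcal/mol barrier. For the step as a whole it gives a reaction energy of -31.2 kcal/mol between the minima at either end. The path was followed from one starting conformer. The potential was trained to match ωB97M-V/def2-TZVPD.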